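What happens to this diazo ketone when it gives up its nitrogen, and how high is the barrier to that step?

Start with the groups around the reacting atoms in the reaction as drawn: `CC(C)C[CH2:1][C:4](=O)[CH:9]=[N+:3]=[N-:8]>>CC(C)C[CH2:1][CH:9]=[C:4]=O.[N:3]#[N:8]`. As drawn, from left to right, this step is a Wolff rearrangement. The reactant is a ketone with a diazo group on one side of the carbonyl and an alkyl chain on the other. C4 is the carbonyl carbon: it carries the oxygen by a double bond and no hydrogen, and its two single bonds run to C1 and C9. C1 is a methylene carbon, the start of the chain; beyond it stand a second methylene carbon and a branching carbon with two methyl groups, and none of these atoms beyond C1 takes part in a bond change. C9 bears one hydrogen and is joined by a double bond to N3, which is joined by a double bond to N8. N3 carries the formal positive charge and N8 the formal negative charge, and the reactant as a whole is neutral.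

Now read across the arrow. Two bonds break: C1-C4, which ties the chain to the carbonyl carbon, and C9-N3, which ties the nitrogen pair to carbon. One bond forms: C1-C9. C4-C9 rises to a double bond. N3-N8, a double bond as drawn in the reactant, is a triple bond in the second product, dinitrogen, a molecule of its own. The other product is a ketene, in which C4 holds two double bonds, to the oxygen and to C9, and C9 bears the chain and its one hydrogen.

Gas phase, electronic energies, barriers from the reactant at its lowest located minimum; the geometries come from B3LYP-D3(BJ)/def2-SVP. This step's barrier reads 43.1 kcal/mol at B3LYP-D3(BJ)/def2-SVP and 38.0 kcal/mol at B3LYP-D3(BJ)/def2-TZVP, a move by -5.1 kcal/mol. The class's own record, 101 steps computed alike: a median move of -5.7 kcal/mol, eight of ten from -6.2 kcal/mol to -4.9 kcal/mol: this step lies inside that span. Add the class's median to a barrier at B3LYP-D3(BJ)/def2-SVP: in eight of ten or more of these steps the sum lay within 0.8 kcal/mol of the barrier at B3LYP-D3(BJ)/def2-TZVP; on a next step of the class allow for as much. This step's own sum, 37.4 kcal/mol, misses its barrier at B3LYP-D3(BJ)/def2-TZVP by 0.6 kcal/mol: within the allowance; taken as it is, the barrier at B3LYP-D3(BJ)/def2-SVP misses that at B3LYP-D3(BJ)/def2-TZVP by 5.1 kcal/mol; this step is itself among the 101 steps counted.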